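Notes to self on one ring closure, starting from the drawing. The reactant `C[C:2](=[CH:3]/N)/[C:8](C)=[CH:7]/N` is a four-carbon chain of two double bonds, C3 to C2 and C8 to C7, joined through C2-C8. Each inner carbon, C2 and C8, carries a methyl group. Each outer carbon, C3 and C7, carries one hydrogen and an amino group. The product `C[C:2]1=[C:8](C)[CH:7](N)[CH:3]1N` has the same atoms with the two outer carbons tied to each other.

Reading the bond changes off the two drawings: C7-C3 forms, so a ring closes. C2-C3 drops to a single bond, and C8-C7 drops to a single bond as well. C2-C8 rises to a double bond. At the saddle point the reacting atoms C3, C2, C8 and C7 make a ring of four atoms. The amino groups end up on neighbouring ring carbons, and the methyl groups sit on the two ends of the new double bond.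

The saddle point and the minima on both sides were optimised at B3LYP-D3(BJ)/def2-SVP; every other level is a single point on those geometries. What I want to keep for later: how high is the climb into the ring, where does the product end sit against the reactant end, and how much does each number move when the level changes?

Convention for the energies: unless something else is named, an energy here is an electronic energy at B3LYP-D3(BJ)/def2-SVP in the gas phase, and a barrier is counted from the minimum at the reactant end of the path. At the geometry's own level the calculation gives a barrier of 40.5 kcal/mol in electronic energy above the minimum at the reactant end of the path at B3LYP-D3(BJ)/def2-SVP in the gas phase. For the closure as a whole it gives a reaction energy of 11.9 kcal/mol in electronic energy between the minima at the two ends of the path at B3LYP-D3(BJ)/def2-SVP in the gas phase.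

Now the same functional with the dispersion term left off, same basis set. The calculation gives a barrier of 40.9 kcal/mol in electronic energy above the minimum at the reactant end of the path at B3LYP/def2-SVP//B3LYP-D3(BJ)/def2-SVP in the gas phase. As for the shift, going from B3LYP-D3(BJ)/def2-SVP to B3LYP/def2-SVP//B3LYP-D3(BJ)/def2-SVP, in electronic energy in the gas phase, moves the barrier, counted from the minimum at the reactant end of the path, by 0.4 kcal/mol, which counts as about the same. The closure comes out with a reaction energy of 11.6 kcal/mol in electronic energy between the minima at the two ends of the path at B3LYP/def2-SVP//B3LYP-D3(BJ)/def2-SVP in the gas phase.

Next functional, and with it the next basis set. Here the calculation gives a barrier of 42.8 kcal/mol in electronic energy above the minimum at the reactant end of the path at M06-2X/def2-TZVP//B3LYP-D3(BJ)/def2-SVP in the gas phase. Against the geometry's own level, going from B3LYP-D3(BJ)/def2-SVP to M06-2X/def2-TZVP//B3LYP-D3(BJ)/def2-SVP, in electronic energy in the gas phase, raises the barrier, counted from the minimum at the reactant end of the path, by 2.3 kcal/mol. For the two ends of the path it gives a reaction energy of 10.2 kcal/mol in electronic energy between the minima at the two ends of the path at M06-2X/def2-TZVP//B3LYP-D3(BJ)/def2-SVP in the gas phase.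

Then the third functional, basis set unchanged from the one just used. The calculation gives a barrier of 41.9 kcal/mol in electronic energy above the minimum at the reactant end of the path at ωB97M-V/def2-TZVP//B3LYP-D3(BJ)/def2-SVP in the gas phase. For the two ends it gives a reaction energy of 8.1 kcal/mol in electronic energy between the minima at the two ends of the path at ωB97M-V/def2-TZVP//B3LYP-D3(BJ)/def2-SVP in the gas phase. As for the shift in the climb, going from B3LYP-D3(BJ)/def2-SVP to ωB97M-V/def2-TZVP//B3LYP-D3(BJ)/def2-SVP, in electronic energy in the gas phase, raises the barrier, counted from the minimum at the reactant end of the path, by 1.4 kcal/mol.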